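`C=CC[N+:8](=[CH2:9])[O-:1].CO[C:6]#[CH:7]`

An allyl group sits on N8 and a methoxy group on C6 in `C=CC[N+:8](=[CH2:9])[O-:1].CO[C:6]#[CH:7]>>C=CC[N:8]1[CH2:9][CH:7]=[C:6](OC)[O:1]1`. As drawn, from left to right, this step is a 1,3-dipolar cycloaddition of a nitrone to an alkyne. In the nitrone, N8 bears the formal positive charge and three substituents: the allyl group, O1 and C9. O1 bears the formal negative charge and no further group, and C9 is a methylene end with two hydrogens. In the alkyne, C6 and C7 are joined by the triple bond; C6 holds the oxygen of the methoxy group, and C7 is the terminal carbon with one hydrogen. The reacting ends of the nitrone are O1 and C9, separated by N8, and those of the alkyne are C6 and C7, bonded directly to each other. Two bonds form between the molecules: C9-C7 joins the methylene end to the terminal alkyne carbon, and O1-C6 joins the nitrone oxygen to the carbon bearing the methoxy group. Within the nitrone, C9-N8 drops to a single bond, and within the alkyne, the triple bond C7-C6 becomes a double bond. N8-O1 is drawn as a single bond on both sides of the arrow. At the transition state the reacting atoms form a ring of five atoms. The carbon-carbon double bond of the allyl group stands in the product as drawn in the reactant. The product carries a new ring of five atoms and no formal charges: N8 bears the allyl group, C9 two hydrogens, C7 one hydrogen and C6 the methoxy group. The geometries come from B3LYP-D3(BJ)/def2-SVP; the barriers, electronic energies in the gas phase, count from the separated molecules. 10.9 kcal/mol at B3LYP/def2-SVP, 5.0 kcal/mol at B3LYP-D3(BJ)/def2-SVP: this step's barrier moves by -5.9 kcal/mol between the two. The 194 steps of its class computed alike show -7.7 kcal/mol in the median for that change, eight of ten between -9.1 kcal/mol and -6.1 kcal/mol: this step lies over the upper end of that span. For a next step of this class computed alike: add the class's median to the barrier at B3LYP/def2-SVP and allow for 1.6 kcal/mol: in eight of ten or more of these steps the sum lay that near the barrier at B3LYP-D3(BJ)/def2-SVP. For this step the sum did not come within the allowance: 3.2 kcal/mol, 1.8 kcal/mol from its barrier at B3LYP-D3(BJ)/def2-SVP; taken as it is, the barrier at B3LYP/def2-SVP misses that at B3LYP-D3(BJ)/def2-SVP by 5.9 kcal/mol; this step is one of the 194 steps counted.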